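Bonds to make and break in `CCC/[C:5](C)=[S+:7]/[O-:8].FC(F)(F)OC[C:4]#[CH:2]>>CCC[C@:5]1(C)[S:7][O:8][C:4](COC(F)(F)F)=[CH:2]1`: C5-C2 and O8-C4 form, C5-S7 drops to a single bond, and the C2-C4 triple bond ends up as a double bond, with no atom leaving either molecule. Two reactants to keep apart in my notes. One is an open chain built on C5, a carbon with three neighbours: a methyl group, a propyl chain, and S7, joined to C5 by the double bond. S7 has a formal positive charge and carries O8 as its only other neighbour; O8 has the formal negative charge, and the molecule is neutral overall. The other reactant is a chain ending in a carbon-carbon triple bond. C2 is the end carbon and carries a single hydrogen. C4 is the inner carbon of the triple bond; next to it sits a methylene group, whose oxygen bears a trifluoromethyl group. New in the product is a five-membered ring, running C5, S7, O8, C4, C2. C5 is now a saturated stereocentre with four different neighbours. S7 and O8 are uncharged, S7 with C5 and O8 as neighbours, O8 with S7 and C4. C4 and C2 are the alkene carbons of the ring.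

We have computed 35 reactions of this reaction's class ourselves and counted them into a card (a summary in numbers, counted over reactions of one class); as drawn, each of them is a 1,3-dipolar cycloaddition of a sulfine (a thiocarbonyl oxide) to an alkyne; all of them pair a thiocarbonyl S-oxide with a terminal alkyne; the card takes, of each reaction, the path that bonds the substituted carbon of the alkyne to the oxygen end of the dipole. Electronic energies throughout, at ωB97M-V/def2-TZVP//B3LYP-D3(BJ)/def2-SVP in the gas phase; barriers are measured from the separated molecules. The barriers on the card centre on a median of 20.0 kcal/mol and, for eight of ten, stay between 18.5 kcal/mol and 23.1 kcal/mol. The card's test on itself: each member is left out in turn and given the median of the others; the mean absolute error is 1.4 kcal/mol, and 66% of the estimates lie within two kcal/mol. Without this reaction in the count the card's median, its estimate, is 19.9 kcal/mol. 20.7 kcal/mol is the barrier from this reaction's own calculation. That lies inside the span of the card's middle eight tenths. The estimate is 0.8 kcal/mol too low; this miss is smaller than the card's mean error, 1.4 kcal/mol. At the saddle point, C5-C2 spans 2.11 Å to 2.25 Å over the card's middle eight tenths, is estimated at 2.15 Å and calculated at 2.15 Å; O8-C4 spans 2.08 Å to 2.35 Å over the card's middle eight tenths, is estimated at 2.26 Å and calculated at 2.21 Å.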